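Where on its path does the saddle point of this cycloaddition lie, and where does that place the step among others of its class?

At the reactant end of the path, before any bond has started to change, the two partners are still separate molecules: the nitrile sulfide `COC(=O)CC#[N+][S-]` and the alkyne `C#Cc1ccco1`. The reaction as drawn is `COC(=O)C[C:9]#[N+:2][S-:8].c1coc([C:1]#[CH:7])c1>>COC(=O)C[c:9]1[n:2][s:8][cH:7][c:1]1-c1ccco1`. As drawn, from left to right, this step is a 1,3-dipolar cycloaddition of a nitrile sulfide to an alkyne.

Take the nitrile sulfide. Its reacting atoms form a chain of three, C9, N2 and S8. C9 is triply bonded to N2, N2 bears a formal positive charge, and S8 bears a formal negative charge. S8 carries no further group. C9 carries a methylene group, and that methylene group is bonded to the carbonyl carbon of a methyl ester.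

Now take the alkyne. Its reacting atoms are C1 and C7, joined by a triple bond. C7 is the terminal carbon and bears one hydrogen. C1 bears a furan ring, and the ring oxygen stands next to the furan carbon bonded to C1.

The two ends of the chain meet the two ends of the triple bond. C9 forms a new bond to C1, and S8 forms a new bond to C7. The carbon that carries the methylene group thus joins the carbon that carries the furan, and the sulfur joins the terminal carbon. C9-N2 drops to a double bond, and C1-C7 drops to a double bond. Nothing on the list of changes breaks outright.

The product `COC(=O)C[c:9]1[n:2][s:8][cH:7][c:1]1-c1ccco1` holds a new five-membered ring of three carbons, one nitrogen and one sulfur. Going round that ring, C9 is joined to N2, N2 to S8, S8 to C7, C7 to C1, and C1 back to C9. The formal charges of the nitrile sulfide are gone. The methylene group with its ester stays on C9, the furan stays on C1, and the hydrogen stays on C7, so the ester side chain and the furan end up on neighbouring ring carbons.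

A bond's progress is the share made of its change in Wiberg bond order from end to end of the path; the energies, electronic, in the gas phase, at B3LYP-D3(BJ)/def2-SVP, count from the complex of the two partners. The step has a barrier of 14.3 kcal/mol and a reaction energy of -73.5 kcal/mol. The saddle point in numbers: C9-C1 2.42 Å (bond order 0.20) and S8-C7 2.61 Å (bond order 0.27). There the two forming bonds have come 20% of their way on the mean; in its class, 205 steps computed alike, the median is 18% and eight of ten lie between 16% and 20%: this step lies at the upper edge of that span, within a point of its end. Of these steps the half with a reaction energy of -75.4 kcal/mol or under has its saddle points at a median of 17%, the other half at 19%: in this class the bonds have come less far at the saddle points of the more downhill steps; this step is of the less downhill half. Three classes, computed alike and ordered by their median reaction energies, each with that median and, behind it, the median of how far the bonds have come at its saddle points: this step's class, 205 steps: -75.4 kcal/mol, 18%; a Wolff rearrangement, 90 steps: -23.2 kcal/mol, 40%; a [2+2] cycloreversion of a beta-lactam to an alkene and an isocyanate, 34 steps: +13.8 kcal/mol, 66%. A next step of this step's class has 2 points to allow for around the class's median: eight of ten or more of its steps keep within that; less far the more downhill that next step is. B3LYP-D3(BJ)/def2-SVP puts this step's reaction energy too high: on the same geometries ωB97M-V/def2-TZVP gives -81.6 kcal/mol. At ωB97M-V/def2-TZVP the median reaction energy for this step's class would be about -83 kcal/mol in place of -75.4 kcal/mol. At ωB97M-V/def2-TZVP the median reaction energy for the Wolff rearrangement would be about -33 kcal/mol in place of -23.2 kcal/mol.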